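In `C[C@H]1[C@H](C=O)[C@@H:8]2[CH:4]=[CH:7][C@H:5]1[C:9](=O)[O:3]2>>O=[C:9]=[O:3].C[C@H]1[C@H](C=O)[CH:8]=[CH:4][CH:7]=[CH:5]1`, the reacting carbon C8 bears the ring oxygen O3 and a neighbouring carbon that carries a formyl group, while the reacting carbon C5 bears the carbonyl carbon C9 and a neighbouring carbon that carries a methyl group. The step drawn here, read from left to right, is a retro-Diels-Alder loss of carbon dioxide from the bicyclic adduct of a 2-pyrone and an alkene. The reactant `C[C@H]1[C@H](C=O)[C@@H:8]2[CH:4]=[CH:7][C@H:5]1[C:9](=O)[O:3]2` is a bicyclic lactone in which C8 and C5 are the bridgeheads, each with one hydrogen, and three two-atom bridges link them: the alkene carbons C4 and C7, the ester unit of C9 and O3, and the pair of carbons bearing the formyl and methyl groups. Any two bridges close a six-membered ring with the bridgeheads. On the product side stand carbon dioxide `O=[C:9]=[O:3]`, which holds C9, O3 and the former carbonyl oxygen, and the cyclohexadiene `C[C@@H]1[CH:5]=[CH:7][CH:4]=[CH:8][C@H]1C=O`, whose two saturated ring carbons carry the formyl and methyl groups. Two bonds break, C5-C9 and C8-O3, and no bond joins atoms that stood apart in the reactant. C5-C7 rises to a double bond, C4-C8 rises to a double bond, and C7-C4 drops to a single bond. O3-C9 rises to a double bond. By reaction energy is meant the difference between the separate, relaxed molecules of the two sides; electronic energies in the gas phase are used throughout; only the level of the energy changes: the geometries are those of B3LYP-D3(BJ)/def2-SVP. This step's reaction energy reads -3.4 kcal/mol at B3LYP-D3(BJ)/def2-SVP and -1.7 kcal/mol at ωB97M-V/def2-TZVP: the reaction energy shifts by +1.7 kcal/mol. Over 384 counted steps of this class, the median shift is +1.5 kcal/mol and eight of ten fall between +0.7 kcal/mol and +2.7 kcal/mol; this step is among those counted and lies inside that span. On a further step of the class, add 1.5 kcal/mol to its reaction energy at B3LYP-D3(BJ)/def2-SVP to estimate the one at ωB97M-V/def2-TZVP, usually to within 1.2 kcal/mol, as far as that span reaches from the median; the margin is on the shift between the two levels alone, not on how accurate either level is. On this step: -3.4 kcal/mol plus 1.5 kcal/mol gives -1.9 kcal/mol; the value computed at ωB97M-V/def2-TZVP is -1.7 kcal/mol, 0.2 kcal/mol away, inside the margin.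

How often such an estimate holds was counted on some computed cases of the class; for further cases it may hold less often.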